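In `CO[c:1]1o[cH:6][cH:5][cH:8]1.FC[CH:2]=[O:7]>>CO[C@:1]12O[C@H:6]([CH:5]=[CH:8]1)[O:7][C@@H:2]2CF`, the methoxy group stands on C1, a ring carbon that also carries the ring oxygen and is bonded to C8. The aldehyde carbon C2 carries the fluoromethyl group and a hydrogen, and O7 is its carbonyl oxygen. C6, the other carbon on the ring oxygen, bears a hydrogen and no substituent. Two bonds form: C1-C2 joins the methoxy-bearing ring carbon to the aldehyde carbon, and C6-O7 closes at the opposite end of the diene. C8-C5 rises to a double bond. C1-C8 drops to a single bond, C5-C6 drops to a single bond, and C2-O7 drops to a single bond. The ring oxygen stays bonded to C1 and to C6, so it bridges these two carbons in the product.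

The step drawn here, read from left to right, is a hetero-Diels-Alder reaction of a diene with a heterodienophile.

At the saddle point the reacting atoms form a ring of six atoms, and the shape is endo. The saddle point and the minima on both sides were optimised at B3LYP-D3(BJ)/def2-SVP in the gas phase, and every other level in this discussion is a single point on those geometries. What barrier does each level give? What reaction energy does each give? And how far does each barrier stand from the value at the level of the geometries?

Here the level is B3LYP-D3(BJ)/def2-SVP in the gas phase, energies are told in electronic energy and a barrier is measured from the separated molecules, save where something else is named. For the saddle point, the starting value is a barrier that comes to 18.7 kcal/mol above the separated molecules, in electronic energy at B3LYP-D3(BJ)/def2-SVP in the gas phase. With the first of the other basis sets, the step has a barrier that comes to 17.1 kcal/mol above the separated molecules, in electronic energy at B3LYP-D3(BJ)/6-31G(d)//B3LYP-D3(BJ)/def2-SVP in the gas phase. The remaining basis set for this functional yields a barrier that comes to 23.4 kcal/mol above the separated molecules, in electronic energy at B3LYP-D3(BJ)/def2-TZVP//B3LYP-D3(BJ)/def2-SVP in the gas phase. Turning to the second functional, the calculation arrives at a barrier that comes to 18.1 kcal/mol above the separated molecules, in electronic energy at M06-2X/6-31G(d)//B3LYP-D3(BJ)/def2-SVP in the gas phase. Its next basis set yields a barrier that comes to 21.2 kcal/mol above the separated molecules, in electronic energy at M06-2X/6-311+G(d,p)//B3LYP-D3(BJ)/def2-SVP in the gas phase. Its last one yields a barrier that comes to 23.0 kcal/mol above the separated molecules, in electronic energy at M06-2X/def2-TZVP//B3LYP-D3(BJ)/def2-SVP in the gas phase.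

Now the reaction energies, in the same sequence. The level of the geometries has a reaction energy that comes to 0.9 kcal/mol between the separate, relaxed molecules of the two sides, in electronic energy at B3LYP-D3(BJ)/def2-SVP in the gas phase. Next comes a reaction energy that comes to -1.4 kcal/mol between the separate, relaxed molecules of the two sides, in electronic energy at B3LYP-D3(BJ)/6-31G(d)//B3LYP-D3(BJ)/def2-SVP in the gas phase. The third entry is a reaction energy that comes to 6.0 kcal/mol between the separate, relaxed molecules of the two sides, in electronic energy at B3LYP-D3(BJ)/def2-TZVP//B3LYP-D3(BJ)/def2-SVP in the gas phase. For the second functional, the computed values open with a reaction energy that comes to -6.5 kcal/mol between the separate, relaxed molecules of the two sides, in electronic energy at M06-2X/6-31G(d)//B3LYP-D3(BJ)/def2-SVP in the gas phase. They continue with a reaction energy that comes to -2.6 kcal/mol between the separate, relaxed molecules of the two sides, in electronic energy at M06-2X/6-311+G(d,p)//B3LYP-D3(BJ)/def2-SVP in the gas phase. They close with a reaction energy that comes to -1.0 kcal/mol between the separate, relaxed molecules of the two sides, in electronic energy at M06-2X/def2-TZVP//B3LYP-D3(BJ)/def2-SVP in the gas phase.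

What separates each barrier from the starting value? Taking the levels in the same sequence, going from B3LYP-D3(BJ)/def2-SVP to B3LYP-D3(BJ)/6-31G(d)//B3LYP-D3(BJ)/def2-SVP, in electronic energy in the gas phase, lowers the barrier, counted from the separated molecules, by 1.6 kcal/mol. Then, going from B3LYP-D3(BJ)/def2-SVP to B3LYP-D3(BJ)/def2-TZVP//B3LYP-D3(BJ)/def2-SVP, in electronic energy in the gas phase, raises the barrier, counted from the separated molecules, by 4.7 kcal/mol. For the second functional, going from B3LYP-D3(BJ)/def2-SVP to M06-2X/6-31G(d)//B3LYP-D3(BJ)/def2-SVP, in electronic energy in the gas phase, moves the barrier, counted from the separated molecules, by 0.6 kcal/mol: the two values count as about the same. Its next basis set comes with this statement: going from B3LYP-D3(BJ)/def2-SVP to M06-2X/6-311+G(d,p)//B3LYP-D3(BJ)/def2-SVP, in electronic energy in the gas phase, raises the barrier, counted from the separated molecules, by 2.5 kcal/mol. Finally, going from B3LYP-D3(BJ)/def2-SVP to M06-2X/def2-TZVP//B3LYP-D3(BJ)/def2-SVP, in electronic energy in the gas phase, raises the barrier, counted from the separated molecules, by 4.3 kcal/mol.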